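In `C1CC1[N+:8](=[CH2:4])[O-:9].FC(F)(F)C[C:6]#[CH:5]>>FC(F)(F)C[C:6]1=[CH:5][O:9][N:8](C2CC2)[CH2:4]1` the bonds to make are C4-C6 and O9-C5. As drawn, from left to right, this step is a 1,3-dipolar cycloaddition of a nitrone to an alkyne. The nitrone on the left, `[CH2:4]=[N+:8]([O-:9])C1CC1`, has the formal plus charge on N8, which carries a double bond to the methylene carbon C4, a single bond to O9 with its formal minus charge, and a cyclopropyl ring as its third substituent. The alkyne, `[CH:5]#[C:6]CC(F)(F)F`, is terminal: C5 carries one hydrogen, and C6 carries a methylene group bearing the trifluoromethyl group. The substituted end of the alkyne goes to the carbon of the nitrone, and the end with the hydrogen goes to its oxygen. C4-N8 drops to a single bond, and C6-C5 drops to a double bond. The product, `FC(F)(F)C[C:6]1=[CH:5][O:9][N:8](C2CC2)[CH2:4]1`, is a ring of five atoms, C4, C6, C5, O9 and N8, with the nitrogen and the oxygen side by side. N8 now has three single bonds and no formal charge, O9 has two single bonds, and C4 is a ring methylene. The geometries are those optimised in the gas phase, and a solvent model enters by single-point energies on them; each barrier stands above the separated molecules; every barrier here is an electronic energy at B3LYP-D3(BJ)/def2-SVP. This step's barrier stands at 8.0 kcal/mol in the gas phase and at 11.7 kcal/mol in a conductor-like polarizable continuum model of acetonitrile: the change of medium shifts the barrier by +3.7 kcal/mol. Across the 473 steps counted in this class, the barrier shifts by a median of +3.8 kcal/mol, in eight of ten steps by +2.3 kcal/mol to +5.1 kcal/mol; this step is one of the counted; it lies within that span. If a further step of this class is in question, the estimate of the barrier in the conductor-like model of acetonitrile is the value in the gas phase plus 3.8 kcal/mol; that estimate has a margin of 1.5 kcal/mol (so far does the span reach from its median); the margin tells how well the one medium's barrier can stand in for the other's, nothing on the continuum model's accuracy. Taking this step as the case, 8.0 kcal/mol plus 3.8 kcal/mol is 11.8 kcal/mol; the calculation in the conductor-like model of acetonitrile gives 11.7 kcal/mol; the two lie 0.1 kcal/mol apart, inside the margin; the barrier in the gas phase, left as it is, lies 3.7 kcal/mol from the value computed in the conductor-like model of acetonitrile.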